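The question set: follow this step from its reactant end to its product end, bond by bond and in energy.

At the reactant end of the path stand the two partners of the reaction as drawn: `C[C:3]1=[CH:7][CH:9]=[C:11]([N+](=O)[O-])[CH2:8][CH2:12]1.[CH:10]#[CH:1]>>C[c:3]1[cH:7][cH:9][c:11]([N+](=O)[O-])[cH:8][cH:12]1.[CH2:10]=[CH2:1]`. The first partner is a six-membered ring. C3 carries a methyl group and C11 a nitro group. C3-C7 and C9-C11 are double bonds, joined by the single bond C7-C9. C8 and C12 are the two saturated ring carbons: C8 is bonded to C11 and to C12, and C12 is bonded to C3. C8 carries H8 and C12 carries H12, each beside a second hydrogen that stays in place. The second partner is a two-carbon molecule with the triple bond C10-C1 and one hydrogen on each carbon.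

The drawing fixes what has to change. H8 leaves C8 and H12 leaves C12, so H8-C8 and C12-H12 break. H8 arrives on C10 and the former H12 on C1, so H8-C10 and H12-C1 form. Two bonds form and two break. The drawn products are a benzene ring with the same two groups and a two-carbon molecule with the double bond C10-C1.

The step drawn here, read from left to right, is a transfer of two hydrogens from a cyclohexadiene to an alkyne, drawn as one step.

Energies are given in electronic energy at B3LYP-D3(BJ)/def2-SVP in the gas phase and a barrier is counted from the complex of the two partners, unless something else is named. By bond order is meant the Wiberg bond order in the IAO basis.

The bonds to watch are H8-C10 and H12-C1 on the side of the second partner, H8-C8 and C12-H12 on the side of the ring. Along these four, the point at 25% of the stretch of the path in which the bonds change has an electronic energy at B3LYP-D3(BJ)/def2-SVP in the gas phase of 19.7 kcal/mol above the complex of the two partners, with 1.74 Å for H8-C10 (bond order 0.10), 1.75 Å for H12-C1 (0.10), 1.11 Å for H8-C8 (0.82), 1.12 Å for C12-H12 (0.82).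

Where does the transition state lie? The transition state is reached at 49% of the stretch of the path in which the bonds change.

How high does it stand? The calculation gives a 27.0 kcal/mol barrier in electronic energy above the complex of the two partners at B3LYP-D3(BJ)/def2-SVP in the gas phase, and beside it stands a 36.0 kcal/mol barrier in electronic energy above the complex of the two partners at ωB97M-V/def2-TZVP//B3LYP-D3(BJ)/def2-SVP in the gas phase.

How far have the four forming and breaking bonds come at the transition state? The four forming and breaking bonds have made 35% of their change in bond order at the transition state, on average: by that measure (under 40% early, over 60% late) it is early; where it lies on the way, in per cent of the stretch, is another measure.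

Does any one of the four stand apart from the others there? H8-C10, H12-C1, H8-C8 and C12-H12 are about equally far along at the transition state.

Do the bonds change together or one after the other? Along the path H12-C1 and H8-C10 change together, and along the path C12-H12 and H8-C8 change together. Along the path the bonds change in one stage.

At H8 and H12 once more, the point at 96% of the stretch of the path in which the bonds change has an electronic energy at B3LYP-D3(BJ)/def2-SVP in the gas phase of 27.8 kcal/mol below the complex of the two partners, with 1.09 Å for H8-C10 (bond order 0.89), 1.09 Å for H12-C1 (0.90), 1.82 Å for H8-C8 (0.05), 1.85 Å for C12-H12 (0.05).

From the point at 96% of that stretch the energy has 22.2 kcal/mol yet to fall to the minimum at the product end of the path. The calculation gives a reaction energy that comes to -50.0 kcal/mol in electronic energy between the minima at the two ends of the path at B3LYP-D3(BJ)/def2-SVP in the gas phase.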